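`[H]/[N:8]=[CH:6]\[CH:9]=[CH:4]\O`

One bond has to be made: C4-N8 forms. No bond is broken outright. I start from `[H]/[N:8]=[CH:6]\[CH:9]=[CH:4]\O` and must end at `O[CH:4]1[NH:8][CH:6]=[CH:9]1`.

I read the chain. N8 is doubly bonded to C6. C6 is singly bonded to C9. C9 is doubly bonded to C4, and C4 carries the hydroxyl group. N8 and C4 are the two ends of a chain of four atoms, so joining them closes a ring.

Now the bookkeeping inside that chain. C4-C9 drops to a single bond. C6-C9 rises to a double bond. C6-N8 drops to a single bond. The hydrogen stays on N8 and the hydroxyl group stays on C4. At the saddle point the reacting atoms form a ring of four atoms. That is the whole step.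

The saddle point and the minima on both sides were optimised at B3LYP-D3(BJ)/def2-SVP. The other levels are single points on those structures.

What is open? How high is the climb to the saddle point? What do the other functionals give for it? What do they give for the energy of the ring against the open chain? Which way does each one move the barrier?

I fix the convention before any energy: barriers are counted from the minimum at the reactant end of the path; unless something else is named they are given in electronic energy, in the gas phase, at B3LYP-D3(BJ)/def2-SVP.

Barriers come before anything else. The calculation gives this result: with the saddle point and the minima on both sides kept as optimised at B3LYP-D3(BJ)/def2-SVP, the barrier in electronic energy above the minimum at the reactant end of the path in the gas phase comes to 46.5 kcal/mol at M06-2X/def2-TZVP, 45.1 kcal/mol at ωB97M-V/def2-TZVP and 46.8 kcal/mol at B3LYP-D3(BJ)/def2-SVP.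

Next, the reaction energies, level by level. At the geometry's own level the calculation gives a reaction energy of 21.4 kcal/mol in electronic energy between the minima at the two ends of the path at B3LYP-D3(BJ)/def2-SVP in the gas phase. The second functional gives a reaction energy of 17.6 kcal/mol in electronic energy between the minima at the two ends of the path at M06-2X/def2-TZVP//B3LYP-D3(BJ)/def2-SVP in the gas phase. The third gives a reaction energy of 17.2 kcal/mol in electronic energy between the minima at the two ends of the path at ωB97M-V/def2-TZVP//B3LYP-D3(BJ)/def2-SVP in the gas phase.

Now the shifts of the barrier, in the same order of levels. According to the calculation, going from B3LYP-D3(BJ)/def2-SVP to M06-2X/def2-TZVP//B3LYP-D3(BJ)/def2-SVP, in electronic energy in the gas phase, moves the barrier, counted from the minimum at the reactant end of the path, by 0.3 kcal/mol, which counts as about the same. For the remaining functional, going from B3LYP-D3(BJ)/def2-SVP to ωB97M-V/def2-TZVP//B3LYP-D3(BJ)/def2-SVP, in electronic energy in the gas phase, lowers the barrier, counted from the minimum at the reactant end of the path, by 1.7 kcal/mol.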